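Bonds to make and break in `[H]/N=[CH:1]/[O:9]/[C:4](O)=[CH:6]\C>>[H]/N=[CH:1]/[CH:6](C)[C:4](O)=[O:9]`: C6-C1 is the new bond and C1-O9 breaks. C4-O9 rises to a double bond, and C6-C4 drops to a single bond. Reading the drawing: C1 carries the imine nitrogen and starts out on O9, C4 bears the hydroxyl group, and C6 bears the methyl group. C1 ends up on C6, and C4 ends up in a carboxylic acid group with O9 as its carbonyl oxygen. At the saddle point the reacting atoms C1, O9, C4 and C6 form a ring of four atoms.

The saddle point and the minima on both sides were optimised at B3LYP-D3(BJ)/def2-SVP in the gas phase. Every other level here is a single-point energy on those geometries. Open questions for later me: how high is the barrier at each level, what reaction energy comes with it, and how large is each shift against the geometry's own level?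

Energies are given in electronic energy at B3LYP-D3(BJ)/def2-SVP in the gas phase, unless something else is named, and a barrier is counted from the minimum at the reactant end of the path. The step costs a 59.7 kcal/mol barrier in electronic energy above the minimum at the reactant end of the path at B3LYP-D3(BJ)/def2-SVP in the gas phase. With the dispersion term left out, the calculation gives a 60.9 kcal/mol barrier in electronic energy above the minimum at the reactant end of the path at B3LYP/def2-SVP//B3LYP-D3(BJ)/def2-SVP in the gas phase. The two levels with the other basis set come next. The first of them has a 58.5 kcal/mol barrier in electronic energy above the minimum at the reactant end of the path at M06-2X/def2-TZVP//B3LYP-D3(BJ)/def2-SVP in the gas phase. The second has a 57.3 kcal/mol barrier in electronic energy above the minimum at the reactant end of the path at ωB97M-V/def2-TZVP//B3LYP-D3(BJ)/def2-SVP in the gas phase.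

Now the two ends of the path, in the same order of levels. The geometry's own level has a reaction energy in electronic energy between the minima at the two ends of the path at B3LYP-D3(BJ)/def2-SVP in the gas phase that comes to -19.6 kcal/mol. The version with the dispersion term left out has a reaction energy in electronic energy between the minima at the two ends of the path at B3LYP/def2-SVP//B3LYP-D3(BJ)/def2-SVP in the gas phase that comes to -18.6 kcal/mol. Next in line stands a reaction energy in electronic energy between the minima at the two ends of the path at M06-2X/def2-TZVP//B3LYP-D3(BJ)/def2-SVP in the gas phase that comes to -20.7 kcal/mol. The list closes with a reaction energy in electronic energy between the minima at the two ends of the path at ωB97M-V/def2-TZVP//B3LYP-D3(BJ)/def2-SVP in the gas phase that comes to -23.6 kcal/mol.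

Back to the saddle point for the shifts, one item at a time. The dispersion term to begin with: at B3LYP-D3(BJ)/def2-SVP, in electronic energy, the D3(BJ) dispersion term lowers the barrier, counted from the minimum at the reactant end of the path, by 1.2 kcal/mol. Next item: in electronic energy in the gas phase, the change from B3LYP-D3(BJ)/def2-SVP to M06-2X/def2-TZVP//B3LYP-D3(BJ)/def2-SVP lowers the barrier, counted from the minimum at the reactant end of the path, by 1.2 kcal/mol. And the remaining level: in electronic energy in the gas phase, the change from B3LYP-D3(BJ)/def2-SVP to ωB97M-V/def2-TZVP//B3LYP-D3(BJ)/def2-SVP lowers the barrier, counted from the minimum at the reactant end of the path, by 2.5 kcal/mol.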